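`Cl[C:9]([CH:4]=[CH2:7])=[CH2:3].O=C1OCC[C:1]1=[CH2:5]`

Two bonds have to be made here: C7-C1 forms and C3-C5 forms. No bond is broken outright. What else has to change can be read off the structures. In the diene `Cl[C:9]([CH:4]=[CH2:7])=[CH2:3]`, C7-C4 drops to a single bond and C9-C3 drops to a single bond, while C4-C9 between them rises to a double bond. In the partner `O=C1OCC[C:1]1=[CH2:5]`, the double bond stands outside the lactone ring, and C1-C5 drops to a single bond. C1 is a member of that lactone ring and also takes up C7, so the product `O=C1OCC[C@@:1]12[CH2:7][CH:4]=[C:9](Cl)[CH2:3][CH2:5]2` is a spiro compound in which C1 belongs to both rings. The chlorine stays on C9 throughout.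

What does the saddle point look like? In the calculation the reacting atoms form a ring of six atoms there, and the approach is endo. The structures of the saddle point and of the minima on both sides were optimised at B3LYP-D3(BJ)/def2-SVP in the gas phase; every other level is a single point on those structures.

How high is the climb, and what does the reaction give back? Before any energy is quoted, its convention has to be known: what follows is electronic energy at B3LYP-D3(BJ)/def2-SVP in the gas phase wherever nothing else is named, with each barrier counted from the separated molecules. The optimised structures yield a barrier of 11.0 kcal/mol in electronic energy above the separated molecules at B3LYP-D3(BJ)/def2-SVP in the gas phase. For the whole step the same treatment returns a reaction energy of -48.0 kcal/mol in electronic energy between the separate, relaxed molecules of the two sides at B3LYP-D3(BJ)/def2-SVP in the gas phase.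

A sceptic asks next what that barrier is worth once the level is exchanged and the structures are kept. How does the number differ from level to level? Take the two levels that share a functional name, one basis set after the other. For the barrier, going from B3LYP-D3(BJ)/def2-SVP to M06-2X/6-311+G(d,p)//B3LYP-D3(BJ)/def2-SVP, in electronic energy in the gas phase, raises the barrier, counted from the separated molecules, by 4.4 kcal/mol. The energy of the step is then a reaction energy of -49.9 kcal/mol in electronic energy between the separate, relaxed molecules of the two sides at M06-2X/6-311+G(d,p)//B3LYP-D3(BJ)/def2-SVP in the gas phase. With the other basis set, going from B3LYP-D3(BJ)/def2-SVP to M06-2X/def2-TZVP//B3LYP-D3(BJ)/def2-SVP, in electronic energy in the gas phase, raises the barrier, counted from the separated molecules, by 6.2 kcal/mol. Beside it stands a reaction energy of -47.3 kcal/mol in electronic energy between the separate, relaxed molecules of the two sides at M06-2X/def2-TZVP//B3LYP-D3(BJ)/def2-SVP in the gas phase.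

One level remains. Here going from B3LYP-D3(BJ)/def2-SVP to ωB97M-V/def2-TZVP//B3LYP-D3(BJ)/def2-SVP, in electronic energy in the gas phase, raises the barrier, counted from the separated molecules, by 7.1 kcal/mol. Its answer for the whole step is a reaction energy of -49.4 kcal/mol in electronic energy between the separate, relaxed molecules of the two sides at ωB97M-V/def2-TZVP//B3LYP-D3(BJ)/def2-SVP in the gas phase.

What are the four barriers themselves, set side by side? In the calculation, keeping the structures of the saddle point and of the minima on both sides as B3LYP-D3(BJ)/def2-SVP gave them, the barrier in electronic energy above the separated molecules in the gas phase is 11.0 kcal/mol at B3LYP-D3(BJ)/def2-SVP, 15.3 kcal/mol at M06-2X/6-311+G(d,p), 17.2 kcal/mol at M06-2X/def2-TZVP and 18.1 kcal/mol at ωB97M-V/def2-TZVP.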